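`CO[C:3]([O:8][CH2:6][C:5](Oc1ccccc1)=[CH2:7])=[S:4]>>CO[C:3](=[O:8])[S:4][CH2:7][C:5](Oc1ccccc1)=[CH2:6]`

`CO[C:3]([O:8][CH2:6][C:5](c1cccc(F)c1)=[CH2:7])=[S:4]>>CO[C:3](=[O:8])[S:4][CH2:7][C:5](c1cccc(F)c1)=[CH2:6]`

As drawn, from left to right, either reaction is a [3,3] rearrangement of an O-allylic thiono compound to the S-allylic thiolo compound, drawn as one step.

The single change between the two structures is the group on C5: the phenoxy member has a phenoxy group there, attached through its oxygen, and the 3-fluorophenyl member has a 3-fluorophenyl ring, attached directly through a ring carbon, with the fluorine meta to that carbon. Everything else is shared. Each reactant has a central C3 carrying a methoxy group, a double bond to S4 and a single bond to O8. O8 goes on to the methylene C6, C6 to C5, and C5 has a double bond to the methylene end C7. The reacting atoms run S4, C3, O8, C6, C5, C7: a chain of six that the new bond closes into a ring. For both members, S4-C7 forms and O8-C6 breaks. In the same step, C3-O8 rises to a double bond, S4-C3 drops to a single bond, C6-C5 rises to a double bond and C5-C7 drops to a single bond. Note on position: the varied group is on C5, which is in neither the forming bond nor the breaking bond. C5 is next to C7, which gains the bond to S4, and next to C6, which loses the bond to O8. In each product, C3 carries the methoxy group, a double bond to O8 and a single bond to S4; S4 is bonded to C7; and C5 carries its group and has a double bond to the methylene end C6.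

Which barrier is the lower is said only for gaps over 1.0 kcal/mol; either member's barrier starts from the reactant at its lowest located minimum; the geometries come from the gas phase for both media; the numbers compared are electronic energies at B3LYP-D3(BJ)/def2-SVP.

In the gas phase the calculation gives 27.3 kcal/mol for the phenoxy member and 23.7 kcal/mol for the 3-fluorophenyl member; the gap is 3.6 kcal/mol, and the lower barrier is the 3-fluorophenyl member's.

The barriers in a conductor-like polarizable continuum model of acetonitrile are 26.0 kcal/mol for the phenoxy member and 23.1 kcal/mol for the 3-fluorophenyl member, a gap of 2.9 kcal/mol with the 3-fluorophenyl member as the lower.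

Set against the gas phase, the conductor-like model of acetonitrile moves the phenoxy member's barrier by -1.3 kcal/mol and the 3-fluorophenyl member's by -0.6 kcal/mol; the gap between the two, counted as the 3-fluorophenyl member's barrier less the phenoxy member's, changes from -3.6 kcal/mol to -2.9 kcal/mol, by 0.7 kcal/mol.

For the 155 pairs counted in this class, which 135 reactions make up, 1.6 kcal/mol is the median size of a barrier's move and 0.5 kcal/mol that of a gap's; eight of ten gaps move by 1.3 kcal/mol or less; of the 83 pairs with a called gap in the gas phase the order is the same in the conductor-like model of acetonitrile for 57, the other way round for none and too close to call for 26; the class's count takes in this pair too.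

For a further pair of this class, the gap in the conductor-like model of acetonitrile is estimated as the gap in the gas phase, plus or minus 1.3 kcal/mol in eight cases of ten; against a gap's 0.5 kcal/mol, a barrier's own median move is 1.6 kcal/mol: twice as much or more; none of these numbers says how accurate the continuum model is.

For this pair the gap's move is 0.7 kcal/mol: within the 1.3 kcal/mol that covers eight cases of ten; the 3-fluorophenyl member has the lower barrier in the gas phase and in the conductor-like model of acetonitrile alike: the order holds.

How often such an estimate holds was counted on some computed cases of the class; for further cases it may hold less often.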